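On seeing `CC(C)=NCCO` and its two products, `CO` and `C=NC(=C)C`, the forecaster thought of a fragmentation that hands a hydrogen round a ring of reacting atoms.

Which bonds are involved? The labelled reaction is `C[C:8](=[N:3][CH2:5][CH2:2]O)[CH3:1]>>O[CH3:2].C[C:8]([N:3]=[CH2:5])=[CH2:1]`. H1 sits on the methyl carbon C1 in the reactant and on C2 in the methanol product. C1-H1 breaks, C2-H1 forms, and C2-C5 breaks. In the drawn structures C8-N3 drops to a single bond, C1-C8 rises to a double bond, and C5-N3 rises to a double bond. The reacting atoms H1, C1, C8, N3, C5 and C2 make up a ring of six at the transition state.

What did the forecaster make of the receiving carbon? The forecaster reasoned that C2 is saturated and offers no pi orbital to take up H1. It reasoned that the hydrogen would have to attack C2 while that carbon gives up its sigma bond to C5. Such a demand should cost heavy distortion, and the forecaster expected a barrier above that of ordinary fragmentations of this type. The forecaster thought that the hydroxyl group on C2 and the emerging conjugated product could help only a little.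

What geometry did it picture? The forecaster expected C2-C5 to be strongly stretched, so that C2 could flatten and then pick up the hydrogen. H1 was expected to sit roughly between C1 and C2, with C2-H1 still clearly longer than a formed bond.

Where did it place the saddle point? The forecaster judged that a heavy-atom bond largely broken and a hydrogen in flight should make the transition state late.

The energies are electronic energies at B3LYP-D3/TZVP in the gas phase, each side as the set optimised it, each molecule on its own: the energies and the saddle point come from the RGD1 data set, which assigned the saddle point to this reaction with a trained classifier and reports no path followed from it at a DFT level. Ours are the bond orders (Wiberg, IAO basis) and the IAO charges, at B3LYP-D3(BJ)/def2-SVP on the set's geometries.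

How long is the forming bond to hydrogen? The optimised saddle point has C2-H1 at 1.48 Å at the transition state. On this distance, the forecast of 1.50 Å for C2-H1 was 0.02 Å too long, which counts as a hit. The other bond of H1 can be set beside it: C1-H1 at the transition state, 1.31 Å, is shorter than C2-H1, 1.48 Å.

How stretched is the carbon-carbon bond? The same structure shows C2-C5 at 2.47 Å at the transition state. The forecast of 2.20 Å for C2-C5 was 0.27 Å too short.

What do the bond orders say of the three bonds? The calculation finds a C2-H1 bond order of 0.39, and the bond order of C2-C5 at the transition state, 0.32, is smaller than that of C1-H1, 0.53. Around the remainder of the ring stand a C1-C8 bond order of 1.30 at the transition state, a C8-N3 bond order of 1.42 and a C5-N3 bond order of 1.53.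

How far has each bond come? As shares of the change: C2-H1 stands at 41% of its change in bond order, and C1-H1 stands at 43% of its change in bond order. For the carbon-carbon bond, C2-C5 stands at 68% of its change in bond order. Set against the two bonds of H1, at the transition state, C2-H1 is less advanced than C2-C5, and at the transition state, C2-C5 is further along than C1-H1.

Where does that put the saddle point as a whole? On average the three forming and breaking bonds stand at 51% of their change in bond order at the transition state. As to its position, the blind forecast that the transition state would be late does not hold: the saddle point is central.

What are the energies? Between the reactant and the two products lies a 26.5 kcal/mol reaction energy. For the back reaction the computed value is a reverse barrier of 48.6 kcal/mol above the separate products. In the forward direction the climb comes out as a barrier of 75.1 kcal/mol above the reactant. For this height, the blind forecast of 95.0 kcal/mol for the barrier was 19.9 kcal/mol too high.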